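What does it cost to open this ring?

The drawing has to come before any answer: `COC(=O)[C:6]1(C(=O)OC)[CH2:9][N:7]1c1ccncc1>>COC(=O)[C-:6](C(=O)OC)[N+:7](c1ccncc1)=[CH2:9]`.

The step drawn here, read from left to right, is a ring opening of an aziridine to an azomethine ylide.

Read the left side with care. C6, C9 and N7 make up a three-membered ring. C6 bears two ester groups, C9 is a methylene carbon with its two hydrogens, and N7 bears a pyridine ring through one of that ring's carbons. Now the right side. The three-membered ring is gone: C6-C9 breaks, and N7-C9 rises to a double bond. The drawing puts a positive formal charge on N7 and a negative one on C6, the carbon with the two ester groups. One bond breaks, and no new one forms.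

Bonds and charges need a yardstick, and here the bond orders are of Wiberg's kind, in the IAO basis and the charges are IAO charges, at B3LYP-D3(BJ)/def2-SVP.

What has to be known, then? How long is C6-C9 at the saddle point, and how much of its bond order has gone there? Does N7-C9 change in the same step, or does it wait? Has the negative charge drawn on C6 arrived at that point? The cost means little until these are answered.

Take the distance. The optimised structures have C6-C9 measuring 1.51 Å at the reactant end of the path and C6-C9 measuring 2.03 Å at the transition state.

A distance is one measure; what of the bonding itself? The saddle point has a C6-C9 bond order of 0.50 and an N7-C9 bond order of 1.27. C6-C9 stands at 59% of its change in bond order.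

Where does that place the structure between the two ends of the path? The saddle point is central.

And the charge drawn on C6? The calculation places a charge of 0.02 e on C6 at the reactant end of the path and a charge of -0.08 e on C6 at the transition state. The other ring carbon, C9, carries a charge of -0.14 e on C9 at the reactant end of the path and a charge of -0.08 e on C9 at the transition state.

Now the cost itself: energies are given in free energy (harmonic, 1 M) at PBE0-D3(BJ)/def2-TZVP//B3LYP-D3(BJ)/def2-SVP in the gas phase, unless something else is named, and a barrier is counted from the minimum at the reactant end of the path. Opening the ring takes a 30.3 kcal/mol barrier in free energy (harmonic, 1 M) above the minimum at the reactant end of the path at PBE0-D3(BJ)/def2-TZVP//B3LYP-D3(BJ)/def2-SVP in the gas phase.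

Where does the step end? It closes with a 12.6 kcal/mol reaction energy in free energy (harmonic, 1 M) between the minima at the two ends of the path at PBE0-D3(BJ)/def2-TZVP//B3LYP-D3(BJ)/def2-SVP in the gas phase.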